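Bonds to break in `C[C@H:7]1[O:5][C:4](=O)[CH2:9][CH:1]=[C:3]1C1CC1>>C/[CH:7]=[C:3](\C1CC1)[CH:1]=[CH2:9].O=[C:4]=[O:5]`: C9-C4 and C7-O5. No bond forms between atoms that start apart. The other four bonds on my list only change order, and I will get to them once the ring is straight.

Start from `C[C@H:7]1[O:5][C:4](=O)[CH2:9][CH:1]=[C:3]1C1CC1`. Its six-membered ring runs C7, O5, C4, C9, C1, C3 and back to C7, and it is a cyclic ester. C4 is the carbonyl carbon, O5 the ring oxygen, and C9 a methylene group joining C4 and C1. C1 and C3 share the one ring double bond. C3 carries the cyclopropyl group. C7 carries the methyl group and one hydrogen, and it is the stereocentre of the molecule.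

Both bonds to break are single bonds at the ester group, one on each side of the C4 and O5 pair: C9-C4 on the carbon side, C7-O5 on the oxygen side. Cut both and the ring comes apart into two fragments. C4 leaves with O5 and its carbonyl oxygen as `O=C=O`. C9, C1, C3 and C7 stay joined as a chain of four carbons, the diene `[CH2:9]=[CH:1]/[C:3](=[CH:7]/C)C1CC1`, with the methyl group on C7 and the cyclopropyl group on C3.

Now the order changes, written as three electron pairs shifting around the drawn ring. C9-C4 breaks and C9-C1 rises to a double bond. C1-C3 drops to a single bond and C3-C7 rises to a double bond. C7-O5 breaks and O5-C4 rises to a double bond. That is the full count: C4 ends with two double bonds to oxygen, and C7 is an alkene carbon with the stereocentre gone. The cyclopropyl group and the methyl group carry through unchanged.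

How high is this step?

Energies are electronic, at B3LYP-D3(BJ)/def2-SVP; the barrier is counted from the minimum at the reactant end of the path; each number in a solvent rests on single points at the gas-phase geometries and is set against the gas phase; 0.5 kcal/mol or less counts as about the same. The calculation finds a barrier of 36.5 kcal/mol in the gas phase for this step. The conductor-like model lowers the barrier by 2.7 kcal/mol in acetonitrile and lowers it by 1.4 kcal/mol in toluene. SMD lowers the barrier by 2.0 kcal/mol in acetonitrile and lowers it by 0.9 kcal/mol in toluene. Between the conductor-like model and SMD the barrier differs most for acetonitrile: by 0.7 kcal/mol, SMD's being the higher. By charge is meant the IAO charge. The labelled atoms are the ring atoms as drawn, C7, O5, C4, C9, C1 and C3, and at them C9-C4 and C7-O5 break, C9-C1, C3-C7 and O5-C4 rise to double bonds, and C1-C3 drops to a single bond. The labelled atoms bear about as much charge, whatever its sign, at the transition state as at the reactant end of the path. In every 100 steps computed alike whose labelled atoms bear about as much charge, signs aside, at the transition state, acetonitrile in the conductor-like model lowers the barrier in 51, raises it in 16 and leaves it about the same in 33: this step belongs to the 51 with the lower barrier; in SMD acetonitrile lowers this step's barrier.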